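Start with the groups, as anyone at the bench would. In `[H]/N=C(/C)[C:5](=O)[C:9](=[O:3])[NH:7]C` the carbonyl carbons C5 and C9 are joined to each other. C5 carries its oxygen and, on its other side, a carbon that bears a methyl group and a double bond to an imine nitrogen with one hydrogen on it. C9 carries O3 and N7, and N7 carries one hydrogen and a methyl group, so the C9 end is a secondary amide and the C5 end is a ketone with the imine next to it. The reaction as drawn is `[H]/N=C(/C)[C:5](=O)[C:9](=[O:3])[NH:7]C>>[O+:3]#[C-:9].[H]/N=C(/C)[C:5](=O)[NH:7]C`. The steps of its class are taken from two public data sets and computed anew: those in which the same pattern of bonds between the same elements forms, breaks and changes in order.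

Two bonds break and one forms. C5-C9 breaks and N7-C9 breaks: these are the two bonds from C9 to the rest of the molecule. N7-C5 forms, a new bond from the amide nitrogen to the ketone carbon. C9 departs with O3 alone, as `[C-:9]#[O+:3]`. C9-O3 is drawn double in the reactant and triple in this small product, where C9 bears a formal negative charge and O3 a formal positive charge. In the other product, `[H]/N=C(/C)[C:5](=O)[NH:7]C`, C5 bears N7 in place of C9, so the carbonyl at C5 is now an amide carbonyl next to the imine carbon. The imine group and both methyl groups take no part in the bond changes as drawn. At the saddle point three of the four labelled atoms form a ring, and a bond that changes lies outside it.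

Electronic energies in the gas phase, barriers from the minimum at the reactant end of the path; both levels on geometries from B3LYP-D3(BJ)/def2-SVP. Between M06-2X/def2-TZVP and ωB97M-V/def2-TZVP this step's barrier moves by -0.3 kcal/mol: from 66.7 kcal/mol to 66.4 kcal/mol. In its class, 58 steps computed alike, the same change comes to +0.1 kcal/mol in the median and to between -0.9 kcal/mol and +0.8 kcal/mol in eight of ten: this step lies inside that span. The class's median move, +0.1 kcal/mol, is small: what counts on a next step of this class computed alike is the allowance: the barrier at M06-2X/def2-TZVP with the median added came within 1.0 kcal/mol of the barrier at ωB97M-V/def2-TZVP in eight of ten or more of these steps. On this step itself 66.7 kcal/mol with the median added gives 66.8 kcal/mol, 0.4 kcal/mol from the 66.4 kcal/mol at ωB97M-V/def2-TZVP: within that allowance; with nothing added the two barriers lie 0.3 kcal/mol apart; this step is itself among the 58 steps counted.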